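The forecaster could see the drawn structures, the list of bonds that change, the level and the medium. It could see no number from the calculation. Its whole forecast rests on the drawing, so the drawing comes first.

The reactant `O=[C:6]1[CH2:2][CH2:4][N:3]1c1ccccc1Cl` is a four-membered lactam with an ortho-chlorophenyl ring on the nitrogen. Going round the ring from the carbonyl carbon C6, one meets the methylene C2, the methylene C4 and the nitrogen N3. On the product side stand the isocyanate `O=[C:6]=[N:3]c1ccccc1Cl` and ethylene `[CH2:2]=[CH2:4]`. C2-C6 and C4-N3 break. C2-C4 rises to a double bond, and N3-C6 rises to a double bond as well.

As drawn, from left to right, this step is a [2+2] cycloreversion of a beta-lactam to an alkene and an isocyanate.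

The forecaster assumed that a fully synchronous path was electronically disfavored, so it expected the two bonds to break to very different extents. It thought that the nitrogen lone pair was already shared with the arene and the carbonyl. The forecaster reasoned that stretching C4-N3 would let the nitrogen move toward the linear, doubly bonded geometry of the isocyanate. It reasoned that the aryl ring and the carbonyl could accept the charge from that stretch. Stretching C2-C6 would put negative character on a plain methylene and positive character on a carbonyl carbon, which the forecaster judged less comfortable. The forecaster expected C4-N3 to be the longer bond at the transition state, and it expected C2-C6 to stay short of full cleavage. The forecaster argued that two sigma bonds would have to weaken before the isocyanate and ethylene pi bonds repaid the cost, and it guessed a barrier on that reasoning. The forecaster judged the transition state to be central, since both bonds should be stretched and neither gone.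

Now to what the calculation holds. On the way from the lactam to the two products, the saddle point has a single imaginary frequency of 675i cm-1, and the path has a single stage.

The bond from the carbonyl carbon to the methylene C2 is the place to begin. The optimised lactam has a C2-C6 distance of 1.53 Å at the reactant end of the path, and the saddle point has a C2-C6 distance of 1.94 Å at the transition state. The forecast of 1.95 Å for C2-C6 came out 0.01 Å too long, which counts as a hit.

The bond from the other methylene to the nitrogen comes next. Here the lactam has a C4-N3 distance of 1.48 Å at the reactant end of the path, and the saddle point has a C4-N3 distance of 2.24 Å at the transition state. The forecast of 2.20 Å for C4-N3 came out 0.04 Å too short, which counts as a hit.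

With the geometry in hand, the question is the height of the climb. Unless something else is named, an energy here is an electronic energy at ωB97X-D/def2-SVP on geometries from B3LYP-D3(BJ)/def2-SVP in the gas phase, and a barrier is counted from the reactant at its lowest located minimum. With the saddle point and the minima on both sides kept as optimised at B3LYP-D3(BJ)/def2-SVP, the barrier in electronic energy above the reactant at its lowest located minimum in the gas phase comes to 55.5 kcal/mol at B3LYP-D3(BJ)/def2-SVP, 57.4 kcal/mol at M06-2X/6-311+G(d,p), 57.3 kcal/mol at ωB97M-V/def2-TZVP, 58.8 kcal/mol at ωB97X-D/def2-TZVP and 64.3 kcal/mol at ωB97X-D/def2-SVP. The blind forecast of 52.0 kcal/mol for the barrier in electronic energy above the reactant at its lowest located minimum at ωB97X-D/def2-SVP//B3LYP-D3(BJ)/def2-SVP in the gas phase came out 12.3 kcal/mol too low.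

The step as a whole comes with a reaction energy of 23.9 kcal/mol in electronic energy between the separate, relaxed molecules of the two sides at ωB97X-D/def2-SVP//B3LYP-D3(BJ)/def2-SVP in the gas phase.

Solvent enters next, through continuum models. Going from the gas phase to the SMD (solvation model based on density) continuum model of acetonitrile at B3LYP-D3(BJ)/def2-SVP, in electronic energy, moves the barrier, counted from the reactant at its lowest located minimum, by 0.4 kcal/mol, which counts as about the same. Going from the gas phase to the SMD (solvation model based on density) continuum model of toluene at B3LYP-D3(BJ)/def2-SVP, in electronic energy, moves the barrier, counted from the reactant at its lowest located minimum, by 0.7 kcal/mol, which counts as about the same.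

Back to the saddle point, and to the bonds themselves. Bond orders are Wiberg bond orders in the IAO basis and charges are IAO charges, at B3LYP-D3(BJ)/def2-SVP. The two ring bonds on their way out show C2-C6 with a bond order of 0.43 at the transition state and C4-N3 with a bond order of 0.20. The two bonds heading for double bonds show C2-C4 with a bond order of 1.44 and N3-C6 with a bond order of 1.50.

The motion across the saddle point weighs the two breaking bonds in its own way. C2-C6 makes up 83% of the stretching of the two breaking bonds in the imaginary mode, and C4-N3 makes up 17% of the stretching of the two breaking bonds in the imaginary mode.

The same two bonds can also be followed as a fraction of their whole journey. C2-C6 has covered 55% of the way to its product bond order at the transition state, and C4-N3 has covered 80% of the way to its product bond order. C4-N3 is further along than C2-C6 at the transition state. The two breaking bonds have made 67% of their change in bond order on average at the transition state. The blind forecast that the transition state would be central does not hold: the saddle point is late. ωB97X-D/def2-SVP puts this step's reaction energy too high: on the same geometries ωB97M-V/def2-TZVP gives +17.0 kcal/mol.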